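Before I trust any number about a molecule, I want to know what the molecule is. The first structure is `CC12NC1(C)C(O)O2`, and with its labels it reads `C[C:3]12[O:8][CH:4](O)[C:7]1(C)[NH:9]2`. As drawn it has two small rings. One is a three-membered ring of C3, C7 and N9. The other is a four-membered ring of C3, C7, C4 and O8. The two rings share the bond between C3 and C7. C3 and C7 each carry a methyl group, N9 carries a hydrogen, and C4 carries a hydrogen and a hydroxyl group. The drawing has no formal charge anywhere.

Our convention, and no finding, settles which of several like atoms carries a label into the next step; apart from that an atom keeps its label through the whole chain. From the first structure to the last, by the labels: N9-C4 is there at the end and was not at the start; C4-O8 and N9-C3 were there at the start and are not at the end; C3-C7 breaks and forms again on the way.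

That tally is only a balance, and it raises questions. Which bonds change in which step? What molecule stands in the middle? How high is each saddle point, and where does the last structure lie in energy?

What changes to begin with? In step 1 C3-C7 and C4-O8 break. Both bonds belong to the four-membered ring, and the bond between C3 and C7 belongs to the three-membered ring as well. With them gone, what is left? The product is `CC(=O)N/C(C)=C/O`, with labels `C[C:3](=[O:8])[NH:9]/[C:7](C)=[CH:4]/O`. The rings have opened and the atoms form a chain. C3 bears its methyl group, O8 and N9. N9 bridges C3 and C7. C7 bears its methyl group and C4, and C4 bears its hydrogen and its hydroxyl group. C3-O8 rises to a double bond, and C7-C4 rises to a double bond.

A drawing of two sides says nothing about the point between them. What does the saddle point look like? The reacting atoms form a ring of four atoms there. For the two breaking bonds the optimised geometry has lengths of 1.65 Å for C3-C7 and 2.14 Å for C4-O8 at the saddle point of step 1. A length alone is a poor measure of a bond, and a second measure needs its definition: bond orders are Wiberg bond orders in the IAO basis and charges are IAO charges, at B3LYP-D3(BJ)/def2-SVP on the data set's geometries. The calculation finds C3-C7 with a bond order of 0.63 at the saddle point of step 1 and C4-O8 with a bond order of 0.31. The other two ring bonds appear there as C7-C4 with a bond order of 1.11 and C3-O8 with a bond order of 1.26.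

How high is this saddle point? An energy means nothing until its terms are fixed.

The energies are electronic energies, without zero-point or thermal corrections; the level is B3LYP-D3/TZVP, the medium the gas phase; a barrier counts from the molecule before its step, optimised on its own. Energies: the RGD1 data set's own, at B3LYP-D3/TZVP; bond orders and charges: ours, at B3LYP-D3(BJ)/def2-SVP on its geometries; the set tied each saddle point to its reaction by a trained classifier and reports no path followed from any of them at a DFT level. The data set lists step 1 in the opposite direction: there the side told here as the reactant is listed as the product, and the barrier told here is counted from the data set's own energies of the saddle point and of that side.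

With the terms fixed, the computed result is a barrier of 30.5 kcal/mol for step 1. And where does the chain molecule lie? The step has a reaction energy of -48.4 kcal/mol for step 1.

What changes next? In step 2 C3-C7 and N9-C4 form and N9-C3 breaks. Read by the labels, C3 gives up N9 and takes C7 as its neighbour, and N9, which keeps C7, takes C4 as well. What molecule does that give? The product is `CC(=O)[C@]1(C)N[C@H]1O`, with labels `C[C:3](=[O:8])[C@@:7]1(C)[C@H:4](O)[NH:9]1`. A three-membered ring of C7, C4 and N9 has closed. C7 now carries an acetyl group, made of C3, O8 and a methyl group, beside its own methyl group. C4 keeps its hydrogen and its hydroxyl group, and N9 keeps its hydrogen. C7-C4 drops to a single bond.

The question about the point between the two sides comes up here too. At the saddle point the reacting atoms form a ring of four atoms. How do the three drawn changes stand there? The optimised geometry shows lengths of 1.68 Å for C3-C7 and 1.97 Å for N9-C4 and 1.51 Å for N9-C3 at the saddle point of step 2. In bond order the two forming bonds stand as C3-C7 with a bond order of 0.63 and N9-C4 with a bond order of 0.38. Beside them stand N9-C3 with a bond order of 0.80 and C7-C4 with a bond order of 1.20.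

How high is the climb out of the chain molecule? In the calculation it is a barrier of 82.2 kcal/mol for step 2. The step has a reaction energy of 23.9 kcal/mol for step 2. The way back meets a reverse barrier of 58.3 kcal/mol for step 2.

The last structure is reached, and the energies can be laid on one scale. A sceptic asks what that scale is worth.

We have joined these steps, which the data set holds as separate entries: one entry's product is the next entry's reactant, and its energies in the two entries agree within 0.05 kcal/mol. The numbers do not say that a molecule would take this road.

From the chain molecule two directions can be compared: the way on from the product of step 1, 82.2 kcal/mol to get over step 2's saddle point, is higher than the way back, 78.9 kcal/mol to get over step 1's. The position of the second saddle point is a matter of bookkeeping: step 2's barrier, 82.2 kcal/mol, is counted from the product of step 1, which lies 48.4 kcal/mol below the starting molecule: so the saddle point of step 2 lies 33.8 kcal/mol above the starting molecule. As for the top: the highest point of this chain is the saddle point of step 2, 33.8 kcal/mol above the starting molecule. As for the last structure: the end of this chain lies 24.5 kcal/mol below the starting molecule. What does that leave as a verdict on the two steps? Step 2 has the largest barrier, 82.2 kcal/mol, which is also the largest rise to any later saddle point: judged by electronic energy, it is the slowest step of this chain.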